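`C/[N:7]=[C:3](\C)[O:5][c:2]1ccc(C(=O)C(F)(F)F)cc1`

C2-O5 breaks and C2-N7 forms, so the ring carbon C2 passes from O5 to N7. In the same step, O5-C3 rises to a double bond and C3-N7 drops to a single bond. `C/N=C(\C)Oc1ccc(C(=O)C(F)(F)F)cc1` thus becomes `CC(=O)N(C)c1ccc(C(=O)C(F)(F)F)cc1`, and with its labels the whole step reads `C/[N:7]=[C:3](\C)[O:5][c:2]1ccc(C(=O)C(F)(F)F)cc1>>C[N:7]([C:3](C)=[O:5])[c:2]1ccc(C(=O)C(F)(F)F)cc1`.

What has to be known before anyone speaks of the barrier of this step? Which kind of energy is meant? Does the figure move on passing from one kind to the next? From which point is the count made?

A careful reader wants the convention named before any figure: what follows is electronic energy at ωB97M-V/def2-TZVP on geometries from B3LYP-D3(BJ)/def2-SVP in the gas phase wherever nothing else is named, with each barrier counted from the reactant at its lowest located minimum. In the calculation, the step has a barrier in electronic energy above the reactant at its lowest located minimum at ωB97M-V/def2-TZVP//B3LYP-D3(BJ)/def2-SVP in the gas phase that comes to 34.0 kcal/mol.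

That figure leaves out vibration. What happens once zero-point energy is counted? Going from electronic energy to electronic energy with zero-point energy at B3LYP-D3(BJ)/def2-SVP in the gas phase lowers the barrier, counted from the reactant at its lowest located minimum, by 1.3 kcal/mol. What remains is a barrier in electronic energy with zero-point energy above the reactant at its lowest located minimum at ωB97M-V/def2-TZVP//B3LYP-D3(BJ)/def2-SVP in the gas phase that comes to 32.7 kcal/mol.

Is enthalpy a different matter? Going from electronic energy to enthalpy at B3LYP-D3(BJ)/def2-SVP in the gas phase lowers the barrier, counted from the reactant at its lowest located minimum, by 1.5 kcal/mol. The step then carries a barrier in enthalpy above the reactant at its lowest located minimum at ωB97M-V/def2-TZVP//B3LYP-D3(BJ)/def2-SVP in the gas phase that comes to 32.5 kcal/mol.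

What does the next kind of energy along the line say? Going from electronic energy to free energy (harmonic, 1 atm) at B3LYP-D3(BJ)/def2-SVP in the gas phase moves the barrier, counted from the reactant at its lowest located minimum, by 0.1 kcal/mol, which counts as about the same. The step now shows a barrier in free energy (harmonic, 1 atm) above the reactant at its lowest located minimum at ωB97M-V/def2-TZVP//B3LYP-D3(BJ)/def2-SVP in the gas phase that comes to 34.1 kcal/mol.

The free energy of activation is the gap between the saddle point and the reactant that enters a rate constant.

The low vibrational modes can be handled in another way, and the sceptic asks what that changes. The result is a barrier in free energy (low modes after Grimme, 1 atm) above the reactant at its lowest located minimum at ωB97M-V/def2-TZVP//B3LYP-D3(BJ)/def2-SVP in the gas phase that comes to 33.4 kcal/mol. Going from electronic energy to free energy (low modes after Grimme, 1 atm) at B3LYP-D3(BJ)/def2-SVP in the gas phase moves the barrier, counted from the reactant at its lowest located minimum, by 0.6 kcal/mol, which counts as about the same.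

The standard state is still open. For the harmonic treatment, going from electronic energy to free energy (harmonic, 1 M) at B3LYP-D3(BJ)/def2-SVP in the gas phase moves the barrier, counted from the reactant at its lowest located minimum, by 0.1 kcal/mol, which counts as about the same. On that footing the step has a barrier in free energy (harmonic, 1 M) above the reactant at its lowest located minimum at ωB97M-V/def2-TZVP//B3LYP-D3(BJ)/def2-SVP in the gas phase that comes to 34.1 kcal/mol.

The low-mode treatment needs the same question. Here, going from electronic energy to free energy (low modes after Grimme, 1 M) at B3LYP-D3(BJ)/def2-SVP in the gas phase moves the barrier, counted from the reactant at its lowest located minimum, by 0.6 kcal/mol, which counts as about the same. The step then has a barrier in free energy (low modes after Grimme, 1 M) above the reactant at its lowest located minimum at ωB97M-V/def2-TZVP//B3LYP-D3(BJ)/def2-SVP in the gas phase that comes to 33.4 kcal/mol.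

One question is left: from where is the count made? Everything so far starts at the reactant at its lowest located minimum. The path from the saddle point ends, on the reactant side, in a minimum of its own, and that minimum is a starting point too. Back in electronic energy and counted from there, the step has a barrier in electronic energy above the minimum at the reactant end of the path at ωB97M-V/def2-TZVP//B3LYP-D3(BJ)/def2-SVP in the gas phase that comes to 34.0 kcal/mol.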